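`C[C:8](C)=[CH:4]C(F)F.C1CC1[C:1](=[O:2])[O:6][OH:10]`

Let us begin with what is drawn on the board. The alkene carbon C8 carries two methyl groups, and its partner C4 carries one hydrogen and a difluoromethyl group. In the other molecule, the carbonyl carbon C1 carries a cyclopropyl group, O6 links C1 to O10, and O10 holds H10. We write the whole step out: `C[C:8](C)=[CH:4]C(F)F.C1CC1[C:1](=[O:2])[O:6][OH:10]>>C[C:8]1(C)[C@@H:4](C(F)F)[O:10]1.C1CC1[C:1]([OH:2])=[O:6]`.

As drawn, from left to right, this step is an epoxidation of an alkene by a peracid (the Prilezhaev reaction).

Reading across the arrow, we see that C8-O10 and C4-O10 form. O10-O6 breaks, O10-H10 breaks, and H10-O2 forms. C1-O2 drops to a single bond, O6-C1 rises to a double bond, and C8-C4 drops to a single bond. The saddle point and the minima on both sides were optimised at B3LYP-D3(BJ)/def2-SVP in gas phase, and each of the other levels we will use is a single point on those structures. How high is this barrier? How far does the number differ from level to level? And what reaction energy does each level give?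

Barriers are counted from the separated molecules; unless something else is named they are given in electronic energy, in the gas phase, at B3LYP-D3(BJ)/def2-SVP. Our starting number is a barrier above the separated molecules, in electronic energy at B3LYP-D3(BJ)/def2-SVP in the gas phase that comes to 11.1 kcal/mol. Next on the board comes a barrier above the separated molecules, in electronic energy at B3LYP/def2-SVP//B3LYP-D3(BJ)/def2-SVP in the gas phase that comes to 16.5 kcal/mol. Changing the basis set brings us to a barrier above the separated molecules, in electronic energy at B3LYP-D3(BJ)/6-31G(d)//B3LYP-D3(BJ)/def2-SVP in the gas phase that comes to 10.1 kcal/mol. Three further levels remain on our list. We write down a barrier above the separated molecules, in electronic energy at M06-2X/def2-TZVP//B3LYP-D3(BJ)/def2-SVP in the gas phase that comes to 27.5 kcal/mol. Beside it goes a barrier above the separated molecules, in electronic energy at PBE0-D3(BJ)/def2-TZVP//B3LYP-D3(BJ)/def2-SVP in the gas phase that comes to 17.8 kcal/mol. The list closes with a barrier above the separated molecules, in electronic energy at ωB97X-D/def2-SVP//B3LYP-D3(BJ)/def2-SVP in the gas phase that comes to 21.0 kcal/mol.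

Now we turn to the two ends of the step. We start this column with a reaction energy between the separate, relaxed molecules of the two sides, in electronic energy at B3LYP-D3(BJ)/def2-SVP in the gas phase that comes to -50.3 kcal/mol. Under it we put a reaction energy between the separate, relaxed molecules of the two sides, in electronic energy at B3LYP/def2-SVP//B3LYP-D3(BJ)/def2-SVP in the gas phase that comes to -50.0 kcal/mol. Then comes a reaction energy between the separate, relaxed molecules of the two sides, in electronic energy at B3LYP-D3(BJ)/6-31G(d)//B3LYP-D3(BJ)/def2-SVP in the gas phase that comes to -48.1 kcal/mol. The column continues with a reaction energy between the separate, relaxed molecules of the two sides, in electronic energy at M06-2X/def2-TZVP//B3LYP-D3(BJ)/def2-SVP in the gas phase that comes to -54.8 kcal/mol. After that we have a reaction energy between the separate, relaxed molecules of the two sides, in electronic energy at PBE0-D3(BJ)/def2-TZVP//B3LYP-D3(BJ)/def2-SVP in the gas phase that comes to -51.6 kcal/mol. Its final entry is a reaction energy between the separate, relaxed molecules of the two sides, in electronic energy at ωB97X-D/def2-SVP//B3LYP-D3(BJ)/def2-SVP in the gas phase that comes to -56.2 kcal/mol.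

Let us go back to the barriers and set each level against the level of the geometry, in the same order. At B3LYP-D3(BJ)/def2-SVP, in electronic energy, the D3(BJ) dispersion term lowers the barrier, counted from the separated molecules, by 5.4 kcal/mol. Taking the next entry, from B3LYP-D3(BJ)/def2-SVP to B3LYP-D3(BJ)/6-31G(d)//B3LYP-D3(BJ)/def2-SVP the barrier, counted from the separated molecules, moves by 1.0 kcal/mol, which counts as about the same; both barriers are in electronic energy in the gas phase. Moving down our list, from B3LYP-D3(BJ)/def2-SVP to M06-2X/def2-TZVP//B3LYP-D3(BJ)/def2-SVP the barrier, counted from the separated molecules, rises by 16.4 kcal/mol; both barriers are in electronic energy in the gas phase. For the entry beneath it, from B3LYP-D3(BJ)/def2-SVP to PBE0-D3(BJ)/def2-TZVP//B3LYP-D3(BJ)/def2-SVP the barrier, counted from the separated molecules, rises by 6.7 kcal/mol; both barriers are in electronic energy in the gas phase. And at the foot of the list, from B3LYP-D3(BJ)/def2-SVP to ωB97X-D/def2-SVP//B3LYP-D3(BJ)/def2-SVP the barrier, counted from the separated molecules, rises by 9.9 kcal/mol; both barriers are in electronic energy in the gas phase. Outside that comparison, ωB97M-V/def2-TZVP, which benchmarks usually find more accurate, gives this step a barrier of 23.5 kcal/mol on the same geometries. ωB97M-V/def2-TZVP also gives this step a reaction energy of -51.9 kcal/mol, though there it is not clearly the better level.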